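`C/[CH:8]=[C:6](/O)[C:9](=[O:5])[N:2](C)N`

A methyl group and a hydrogen sit on C8, which is doubly bonded to C6. C6 carries a hydroxyl group and is joined to C9, the carbonyl carbon, whose double bond runs to O5. C9 also holds N2, and N2 carries a methyl group and an amino group. The step as drawn is `C/[CH:8]=[C:6](/O)[C:9](=[O:5])[N:2](C)N>>C[C@@H:8]([C:6](O)=[C:9]=[O:5])[N:2](C)N`. What is called its class here: steps of two public data sets, computed anew, whose bonds form, break and change in order between the same elements and in the same pattern as this one's.

What kind of molecule is the reactant? It is an enol and a hydrazide in one chain of four carbons: the methyl carbon, C8, C6 and C9. The carbon-carbon double bond stands directly beside the carbonyl group, and the hydroxyl group on C6 is an enol hydroxyl.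

Which bonds change? One bond breaks and one forms: N2-C9 breaks and N2-C8 forms, so the nitrogen group passes from C9 across C6 to C8. In the same step C6-C8 drops to a single bond and C9-C6 rises to a double bond. C9-O5 is drawn as a double bond on both sides of the arrow. The two hydrogens of the amino group, the methyl group on N2 and the hydroxyl hydrogen keep their places as drawn.

What is new in the product? C8 now bears N2, and with its hydrogen, its methyl group and C6 it is a stereocentre as drawn. C6, still carrying the hydroxyl group, ends a ketene unit of cumulated double bonds running through C9 to O5.

Which atoms make up the ring on the path? At the saddle point four of the five labelled atoms, N2, C8, C6 and C9, form a ring, and C9-O5 lies outside it.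

The geometries come from B3LYP-D3(BJ)/def2-SVP; the barriers, electronic energies in the gas phase, count from the minimum at the reactant end of the path. From M06-2X/def2-TZVP to ωB97M-V/def2-TZVP this step's barrier goes from 67.6 kcal/mol to 66.1 kcal/mol: by -1.5 kcal/mol. Of its class 181 steps are computed alike: for them that move has a median of -1.5 kcal/mol, and eight of ten lie between -2.2 kcal/mol and -0.9 kcal/mol: this step lies inside that span. The barrier at M06-2X/def2-TZVP with the class's median added came within 0.7 kcal/mol of the barrier at ωB97M-V/def2-TZVP in eight of ten or more of these steps: allow for as much on a next step of the class. For this step the sum is 66.1 kcal/mol and the barrier at ωB97M-V/def2-TZVP 66.1 kcal/mol: 0.0 kcal/mol apart, within the allowance; taken as it is, the barrier at M06-2X/def2-TZVP misses that at ωB97M-V/def2-TZVP by 1.5 kcal/mol; this step is itself among the 181 steps counted.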